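Question: for the step `N#[C:8][CH2:7][CH:9](O)[NH2:6]>>O[CH:9]=[CH2:7].N#[C:8][NH2:6]`, what would one forecast from the structures alone for the barrier, for the lengths of N6-C8 and C7-C8 at the saddle point and for the position of the transition state, and what does the calculation give?

The forecaster reasoned that the four reacting atoms would close into a tight loop with the cyano carbon sitting roughly between carbon and nitrogen. It reasoned that such an arrangement should cost a great deal of energy. The forecaster thought that the hydroxyl group would give some relief by feeding electron density toward the carbon that gives up its nitrogen. It thought that the amino nitrogen could hand its lone pair to the cyano carbon, so that the transfer should look like a nucleophilic handover of a cyanide-like unit. The forecaster argued that two strong bonds would be given up while the new one would be only partly made at the saddle point, and that the barrier should stay high even with this relief. For the geometry, the forecaster pictured both bonds at the cyano carbon as stretched well beyond ordinary single bonds. It expected the breaking one to be a little longer than the forming one, since it thought the cyano carbon would have moved toward nitrogen. The forecaster judged that making and breaking would be roughly balanced, and that the transition state should be central.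

Now the structures themselves. In the reactant `N#[C:8][CH2:7][CH:9](O)[NH2:6]`, C9 carries the hydroxyl group and the amino nitrogen N6, C7 is the methylene carbon next to it, and C8 is the carbon of the cyano group. The products are `O[CH:9]=[CH2:7]` and `N#[C:8][NH2:6]`. Between these pictures N6-C8 forms, C7-C8 breaks, C9-N6 breaks, and C9-C7 rises to a double bond. The reacting atoms make a ring of four.

For the geometry, the calculation gives N6-C8 at 1.53 Å and C7-C8 at 1.63 Å and C9-N6 at 2.05 Å at the transition state. A word on the quantities that come next: the bond orders are of Wiberg's kind, in the IAO basis and the charges are IAO charges, at B3LYP-D3(BJ)/def2-SVP on the data set's geometries. At the cyano carbon the calculation finds an N6-C8 bond order of 0.81 at the transition state and a C7-C8 bond order of 0.76. For the bond between the amino nitrogen and its carbon: the bond order of C9-N6 at the transition state, 0.44, is smaller than that of C7-C8, 0.76. On how far each bond has changed: N6-C8 has made 67% of its change in bond order at the transition state, C7-C8 has made 28% of its change in bond order, and C9-N6 has made 58% of its change in bond order. For the three as a group, the three forming and breaking bonds have made 51% of their change in bond order on average.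

The question of height needs a convention: what follows is electronic energy at B3LYP-D3/TZVP in the gas phase wherever nothing else is named, with each barrier counted from the reactant as the data set optimised it on its own. The RGD1 data set reports no path followed from this saddle point at a DFT level; it assigned the saddle point to this reaction with a trained classifier; the energies, at B3LYP-D3/TZVP, are the set's own, and the bond orders and charges are ours, at B3LYP-D3(BJ)/def2-SVP on the set's geometries. The calculation gives a barrier in electronic energy at B3LYP-D3/TZVP in the gas phase (above the reactant as the data set optimised it on its own) that comes to 74.4 kcal/mol. For the two sides it gives a reaction energy of 27.1 kcal/mol in electronic energy at B3LYP-D3/TZVP in the gas phase (between the molecules of the two sides, each as the data set optimised it on its own). The back reaction faces a 47.3 kcal/mol reverse barrier in electronic energy at B3LYP-D3/TZVP in the gas phase (above the separate products, each as the data set optimised it on its own).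

The verdicts come item by item. On the barrier: the blind forecast of 55.0 kcal/mol for the barrier in electronic energy at B3LYP-D3/TZVP in the gas phase (above the reactant as the data set optimised it on its own) came out 19.4 kcal/mol too low. On the forming bond: the blind forecast of 1.95 Å for N6-C8 at the transition state came out 0.42 Å too long. On the breaking bond at the cyano carbon: the forecast of 2.10 Å for C7-C8 came out 0.47 Å too long. On the position of the saddle point: the blind forecast that the transition state would be central holds: the saddle point is central.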